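The bonds that have to be made and broken lie between the labelled atoms of `Clc1cccc([C@H:6]([CH:9]=[CH2:8])[O:4][C:1]#[N:5])c1>>Clc1cccc(/[CH:6]=[CH:9]\[CH2:8][N:5]=[C:1]=[O:4])c1`. N5-C8 forms. O4-C6 breaks. The step drawn here, read from left to right, is a [3,3]-sigmatropic rearrangement of an allylic cyanate or thiocyanate to an isocyanate or isothiocyanate.

The reactant, `[CH2:8]=[CH:9][C@H:6]([O:4][C:1]#[N:5])c1cccc(Cl)c1`, is an allylic cyanate. Its carbon C6 is a stereocentre and carries four different partners: one hydrogen, an aromatic ring with a chlorine meta to the point of attachment, the oxygen O4, and the vinyl group made up of C9 and C8. C9 bears one hydrogen, and C8 is the terminal methylene carbon, joined to C9 by a double bond. O4 is singly bonded to C1, and C1 is joined to N5 by a triple bond, with N5 as the terminal atom of the cyanate group. Read along the bonds, N5, C1, O4, C6, C9 and C8 make an open chain of six atoms in the reactant, with N5 and C8 as its two ends. At the saddle point these six reacting atoms form a ring.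

Four further bonds change their order as drawn. C1-O4 rises to a double bond, and N5-C1 goes from a triple bond to a double bond. C6-C9 rises to a double bond, and C9-C8 drops to a single bond. The aromatic ring and its chlorine carry no labelled atom and remain attached to C6.

The product, `[O:4]=[C:1]=[N:5][CH2:8]/[CH:9]=[CH:6]\c1cccc(Cl)c1`, has as its new features an isocyanate group on the methylene carbon C8 and a double bond between C6 and C9, drawn with the aromatic ring and C8 cis. Its C6 is an alkene carbon bearing the aromatic ring and one hydrogen.

Counted from the reactant at its lowest located minimum; in this class one molecule passes through the saddle point; all at B3LYP-D3(BJ)/def2-SVP in the gas phase, the geometries and harmonic frequencies too. The energy that vibrations keep at absolute zero, the zero-point energy, differs between starting point and saddle point: that difference is added. The barrier goes from 12.3 kcal/mol in electronic energy to 11.6 kcal/mol with zero-point energy: by -0.7 kcal/mol. In the 168 reactions counted for this class the median correction is -0.9 kcal/mol, four in five from -1.4 kcal/mol to -0.6 kcal/mol. A margin of 0.5 kcal/mol around the electronic barrier less 0.9 kcal/mol took in at least four in five of these reactions: keep it for a further reaction. For this reaction the median correction gives 11.4 kcal/mol, the computed barrier 11.6 kcal/mol: a gap of 0.2 kcal/mol, inside the margin.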